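Question: how high is the barrier of the step `C/[C:2]([CH+][CH:4]=[CH2:6])=[CH:1]\F>>C[C:2]1=C[CH+:4][CH2:6][C@H:1]1F`, and what exactly does that number count? The reactant is a cation in which C1 carries the fluorine and C2 carries the methyl group, and these two carbons are joined by a double bond. C4 and the methylene end C6 form the second double bond. The positive charge is drawn on the carbon between C2 and C4. In the drawn product it stands on C4. The bond C6-C1 forms, C2-C1 drops to a single bond, C6-C4 drops to a single bond, and the bond from C2 to the carbon between C2 and C4 rises to a double bond. The product `CC1=C[CH+]C[C@H]1F` holds a five-membered ring.

The step drawn here, read from left to right, is a 4 pi electrocyclic ring closure of a pentadienyl cation.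

How high is the saddle point, how does that height depend on the kind of energy, and where does the count begin? Unless something else is named, an energy here is an electronic energy at ωB97M-V/def2-TZVP on geometries from B3LYP-D3(BJ)/def2-SVP in the gas phase, and a barrier is counted from the reactant at its lowest located minimum. The answer starts from the bare electronic energy, where the step has a barrier of 10.0 kcal/mol in electronic energy above the reactant at its lowest located minimum at ωB97M-V/def2-TZVP//B3LYP-D3(BJ)/def2-SVP in the gas phase.

Zero-point energy is the first term to enter, and the step then has a barrier of 9.2 kcal/mol in electronic energy with zero-point energy above the reactant at its lowest located minimum at ωB97M-V/def2-TZVP//B3LYP-D3(BJ)/def2-SVP in the gas phase. Going from electronic energy to electronic energy with zero-point energy at B3LYP-D3(BJ)/def2-SVP in the gas phase moves the barrier, counted from the reactant at its lowest located minimum, by 0.8 kcal/mol, which counts as about the same. Enthalpy comes next, with a barrier of 8.6 kcal/mol in enthalpy above the reactant at its lowest located minimum at ωB97M-V/def2-TZVP//B3LYP-D3(BJ)/def2-SVP in the gas phase. Going from electronic energy to enthalpy at B3LYP-D3(BJ)/def2-SVP in the gas phase lowers the barrier, counted from the reactant at its lowest located minimum, by 1.4 kcal/mol.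

The free energy of activation is the difference in free energy between the transition state and the starting point of the count. Here the step has a barrier of 9.9 kcal/mol in free energy (harmonic, 1 atm) above the reactant at its lowest located minimum at ωB97M-V/def2-TZVP//B3LYP-D3(BJ)/def2-SVP in the gas phase. Going from electronic energy to free energy (harmonic, 1 atm) at B3LYP-D3(BJ)/def2-SVP in the gas phase moves the barrier, counted from the reactant at its lowest located minimum, by 0.1 kcal/mol, which counts as about the same. The treatment of the low modes gives a barrier of 10.0 kcal/mol in free energy (low modes after Grimme, 1 atm) above the reactant at its lowest located minimum at ωB97M-V/def2-TZVP//B3LYP-D3(BJ)/def2-SVP in the gas phase. The other standard state gives a barrier of 9.9 kcal/mol in free energy (harmonic, 1 M) above the reactant at its lowest located minimum at ωB97M-V/def2-TZVP//B3LYP-D3(BJ)/def2-SVP in the gas phase. With both changes in place, the step has a barrier of 10.0 kcal/mol in free energy (low modes after Grimme, 1 M) above the reactant at its lowest located minimum at ωB97M-V/def2-TZVP//B3LYP-D3(BJ)/def2-SVP in the gas phase.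

From where is the count taken? The minimum at the reactant end of the path is a starting point of its own, and from it the step has a barrier of 2.9 kcal/mol in electronic energy above the minimum at the reactant end of the path at ωB97M-V/def2-TZVP//B3LYP-D3(BJ)/def2-SVP in the gas phase.

Where does the step lead? The step has a reaction energy in electronic energy between the minima at the two ends of the path at ωB97M-V/def2-TZVP//B3LYP-D3(BJ)/def2-SVP in the gas phase that comes to -22.8 kcal/mol. It also has a reaction energy in electronic energy between the minima at the two ends of the path at B3LYP-D3(BJ)/def2-SVP in the gas phase that comes to -18.2 kcal/mol.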